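Both reactants are primary amides built on one skeleton: `C#C[CH2:1][C:4](=O)[NH2:2]` and `CO[CH2:1][C:4](=O)[NH2:2]`. In each, the methylene carbon C1 is bonded to the carbonyl carbon C4, and C4 carries the nitrogen N2, to which H2 is attached. The one group that varies stands directly on C1, an atom that takes part in two of the changing bonds. It is an ethynyl group in one member and a methoxy group in the other. As drawn, the step is `C#C[CH2:1][C:4](=O)[NH2:2]>>C#C[CH3:1].O=[C:4]=[NH:2]` for the ethynyl member and `CO[CH2:1][C:4](=O)[NH2:2]>>CO[CH3:1].O=[C:4]=[NH:2]` for the methoxy member. In both, C1-H2 forms, N2-H2 breaks and the bond between C1 and C4 breaks. At the saddle point the reacting atoms C1, C4, N2 and H2 make up a ring of four atoms. The product side holds isocyanic acid beside the compound that has taken up the former H2 on C1.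

From the structures alone, the forecaster pictured H2 as a proton-like particle handed from nitrogen to carbon. It reasoned that C1 would carry negative charge at the transition state. The forecaster argued that an ethynyl group should spread such a charge over the triple bond, and that its carbons should also draw electron density away from C1. A methoxy group was thought to offer no such outlet, and its oxygen lone pairs were expected to repel the charge. The forecaster inferred that the bond from C1 to the carbonyl carbon should also be weakened in the ethynyl member. It therefore expected the ethynyl member to have the lower barrier.

On the energies, what follows is electronic energy at ωB97X-D3/def2-TZVP in the gas phase wherever nothing else is named, with each barrier counted from the reactant as the data set optimised it. The energies at ωB97X-D3/def2-TZVP are those of the data set of Grambow, Pattanaik and Green; the set checked for each saddle point that the motion of the imaginary mode fits the bonds that change and reports no path followed down from any of them; bond orders, charges and any energy named at B3LYP-D3(BJ)/def2-SVP are ours, on the data set's geometries. On the two barriers side by side: the blind forecast that the ethynyl member would have the lower barrier holds: the barrier in electronic energy at ωB97X-D3/def2-TZVP in the gas phase (above the reactant as the data set optimised it) for the ethynyl member, 87.4 kcal/mol, is lower than that for the methoxy member, 93.6 kcal/mol. In the calculation, the barrier in electronic energy at ωB97X-D3/def2-TZVP in the gas phase (above the reactant as the data set optimised it) of the methoxy member lies 6.2 kcal/mol above that of the ethynyl member. For the size of that gap, the blind forecast of 4.0 kcal/mol for the gap by which the ethynyl member would lie below the other, both barriers taken in electronic energy at ωB97X-D3/def2-TZVP in the gas phase (above the reactant as the data set optimised it), came out 2.2 kcal/mol too small.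

The transition states can now be set side by side, and for that charges are IAO charges and bond orders are Wiberg bond orders in the IAO basis, at B3LYP-D3(BJ)/def2-SVP on the data set's geometries. The varied group stands on C1. The bond to ask about next is the one between C1 and C4. For the ethynyl member, at the transition state of the ethynyl member, C4-C1 is further along than C1-H2. For the methoxy member, at the transition state of the methoxy member, C1-H2 is less advanced than C1-C4, and at the transition state of the methoxy member, N2-H2 and C1-C4 are about equally far along. On the position of the saddle point, the transition state is central in both members. Several further descriptors come as one finding: the two members are about the same in the mean share of their change in bond order that the three forming and breaking bonds have made, the charge on H2 and the synchronicity, all at the transition state. The product sides differ: the reaction energy in electronic energy at ωB97X-D3/def2-TZVP in the gas phase (between the two sides as the data set optimised them) for the methoxy member, 18.4 kcal/mol, is higher than that for the ethynyl member, 11.3 kcal/mol. The atomic charges in the four-atom ring remain. At the carbon that bears the varied group, the charge on C1 at the transition state of the ethynyl member, -0.50 e, is more negative than that at the transition state of the methoxy member, -0.23 e. At the nitrogen, the charge on N2 at the transition state of the methoxy member, -0.57 e, is more negative than that at the transition state of the ethynyl member, -0.53 e. At the carbonyl carbon, the charge on C4 at the transition state of the ethynyl member, 0.52 e, is more positive than that at the transition state of the methoxy member, 0.45 e. Which charge goes with the lower barrier in this pair? In this pair the lower barrier in electronic energy at ωB97X-D3/def2-TZVP in the gas phase goes with the more positive charge on C4 at the transition state.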